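The bonds to be made and broken can be read from the labels of `Br[c:4]1[cH:1][cH:7]o[cH:8]1.C/[CH:3]=[CH:6]/C#N>>C[C@H:3]1[C@H:7]2O[C@H:8]([C:4](Br)=[CH:1]2)[C@@H:6]1C#N`. The step drawn here, read from left to right, is a Diels-Alder reaction. Two bonds form: C7-C3 and C8-C6. The molecule `Br[c:4]1[cH:1][cH:7]o[cH:8]1` is a furan, a five-membered ring in which the oxygen is flanked by C7 and C8. Each of these two carbons bears one hydrogen, C1 stands next to C7 and bears a hydrogen, and C4 stands next to C8 and bears the bromine. Its partner `C/[CH:3]=[CH:6]/C#N` is an alkene drawn trans: C3 bears a methyl group and a hydrogen, and C6 bears a cyano group and a hydrogen. In the furan, C7-C1 and C4-C8 each drop to a single bond, and C1-C4 rises to a double bond. In the alkene, C3-C6 drops to a single bond. At the saddle point the reacting atoms form a ring of six atoms, and the shape is endo, with the cyano group as reference. New in `C[C@@H:3]1[C@@H:6](C#N)[C@@H:8]2O[C@H:7]1[CH:1]=[C:4]2Br` is a six-membered carbon ring with the oxygen as a bridge between C7 and C8. Both barriers count from the separated molecules, at B3LYP-D3(BJ)/def2-SVP in the gas phase, with geometries and harmonic frequencies of that level; in this class two molecules meet at the saddle point. At absolute zero the vibrations still hold energy, the zero-point energy; its change up to the saddle point corrects the electronic barrier. With zero-point energy the barrier of this step reads 19.7 kcal/mol, in electronic energy 18.3 kcal/mol: they differ by the correction, +1.4 kcal/mol. Among 3,922 steps of this class the correction runs from +1.3 kcal/mol to +2.1 kcal/mol in four cases of five, with +1.7 kcal/mol as its median; the step told here lies inside that range. An estimate for a further step of the class: its electronic barrier and 1.7 kcal/mol on top, give or take 0.4 kcal/mol; at least four counted steps in five bear that out. Here: 18.3 kcal/mol plus 1.7 kcal/mol makes 20.0 kcal/mol, against 19.7 kcal/mol computed: 0.3 kcal/mol apart, inside the margin.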